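Exam question: for the step below, how far apart lie its barriers from two kinds of calculation on one set of geometries, does this step go with its class, and what allowance belongs to a next step of that class?

In the reaction as drawn, `N#CC[C:7](=[O:1])[CH:10]=[C:8]=[O:6].C1C[C:5](=[O:2])C1>>N#CC[C:7]1=[CH:10][C:8](=[O:6])[O:2][C:5]2(CCC2)[O:1]1`, a cyanomethyl group sits on C7, C7 carries O1 as a ketone oxygen, and C7 is joined to C10, which bears one hydrogen and leads by a double bond to the ketene carbon C8 with its oxygen O6. On the other side, C5 of cyclobutanone carries O2 and is flanked by two ring methylene groups. The step drawn here, read from left to right, is a [4+2] cycloaddition of an alpha-oxoketene with a carbonyl compound to a 1,3-dioxin-4-one.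

The oxoketene `N#CC[C:7](=[O:1])[CH:10]=[C:8]=[O:6]` offers the four atoms O1, C7, C10 and C8 in a row, with O1 and C8 at the ends of that row. The cyclobutanone `[O:2]=[C:5]1CCC1` offers the two atoms of its carbonyl group, C5 and O2. Two bonds form: O1-C5 joins the ketone oxygen of the oxoketene to the carbonyl carbon of cyclobutanone, and C8-O2 joins the ketene carbon to the carbonyl oxygen. No bond breaks as drawn. O1-C7, C5-O2 and C10-C8 each drop to a single bond, and C7-C10 rises to a double bond. The cyano group and the ring methylene groups take part in no bond change as drawn.

The product `N#CC[C:7]1=[CH:10][C:8](=[O:6])[O:2][C:5]2(CCC2)[O:1]1` holds a new six-membered ring of O1, C7, C10, C8, O2 and C5. C5 now bears both O1 and O2 and is the spiro centre shared with the four-membered ring, and C8 bears O6 as the carbonyl oxygen of the new ring.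

The geometries come from B3LYP-D3(BJ)/def2-SVP; the barriers, electronic energies in the gas phase, count from the complex of the two partners. A complex of the two molecules lies 8.9 kcal/mol below them at B3LYP-D3(BJ)/def2-SVP, and the saddle point 3.1 kcal/mol below them: counted from the separated molecules the barrier would be negative, so the barriers here count from the complex. The depth of the complex is no sharp number here: in a double-zeta basis close partners borrow each other's basis functions, and that lowers both the complex and the transition state by a few kcal/mol against the separated molecules. This step's barrier reads 5.8 kcal/mol at B3LYP-D3(BJ)/def2-SVP and 8.0 kcal/mol at B3LYP-D3(BJ)/def2-TZVP, a move by +2.2 kcal/mol. Among the 248 steps of its class computed alike the median move is +1.7 kcal/mol; between +0.8 kcal/mol and +2.4 kcal/mol lie eight of ten: this step lies inside that span. In eight of ten or more of these steps the class's median, added to the barrier at B3LYP-D3(BJ)/def2-SVP, gave the barrier at B3LYP-D3(BJ)/def2-TZVP to within 0.9 kcal/mol: on a next step of the class computed alike allow for that much. This step's own sum, 7.5 kcal/mol, misses its barrier at B3LYP-D3(BJ)/def2-TZVP by 0.5 kcal/mol: within the allowance; without the median added the miss is 2.2 kcal/mol; this step is one of the 248 steps counted.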